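`[CH:8]#[N+:3][NH-:4].N#CC[C:7]1=[CH:1]CCCC1`

Reading the drawings first. Both reactions use the same dipole, the nitrile imine `[CH:8]#[N+:3][NH-:4]`, with C8 at the carbon end, N3 in the middle and N4 at the end that carries hydrogen. Its partner is a cyclohexene, and the one difference sits on C7, an alkene carbon: `N#CC[C:7]1=[CH:1]CCCC1` has a cyanomethyl group there, `O=[N+]([O-])[C:7]1=[CH:1]CCCC1` a nitro group. The varied group therefore stands on an atom that gains a bond. In the cyanomethyl member a methylene separates the cyano group from C7; in the nitro member the nitrogen of the group is bonded to C7 directly. C1, the other alkene carbon, carries a hydrogen in both. Written out, the reactions are `[CH:8]#[N+:3][NH-:4].N#CC[C:7]1=[CH:1]CCCC1>>N#CC[C@@:7]12CCCC[C@@H:1]1[NH:4][N:3]=[CH:8]2` and `[CH:8]#[N+:3][NH-:4].O=[N+]([O-])[C:7]1=[CH:1]CCCC1>>O=[N+]([O-])[C@@:7]12CCCC[C@@H:1]1[NH:4][N:3]=[CH:8]2`. Two bonds form, C8-C7 and N4-C1, while C7-C1 drops to a single bond and C8-N3 drops from a triple to a double bond. C8, N3, N4, C1 and C7 end up in a five-membered ring fused to the six-membered carbocycle.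

The forecaster reasoned that this dipole would donate from its filled orbital into the empty orbital of the alkene. The forecaster thought the cyanomethyl group would act as a mildly withdrawing spectator, because the saturated carbon would keep it out of conjugation. That alkene should then have a relatively high barrier. The forecaster argued that a nitro group directly on the alkene would lower the empty orbital and shrink the gap. It expected a penalty in the nitro member from lost conjugation as C7 pyramidalized, but it judged that penalty smaller than the activation. The forecaster concluded that the nitro member would have the lower barrier and that the gap would be clear.

Unless something else is named, barriers are counted from the separated molecules and given in electronic energy, in the gas phase, at ωB97M-V/def2-TZVP//B3LYP-D3(BJ)/def2-SVP. On the ordering of the two barriers, the blind forecast that the nitro member would have the lower barrier holds: the barrier in electronic energy above the separated molecules at ωB97M-V/def2-TZVP//B3LYP-D3(BJ)/def2-SVP in the gas phase for the cyanomethyl member, 9.9 kcal/mol, is higher than that for the nitro member, 6.5 kcal/mol. The blind forecast of 4.0 kcal/mol for the gap by which the nitro member would lie below the other, both barriers taken in electronic energy above the separated molecules at ωB97M-V/def2-TZVP//B3LYP-D3(BJ)/def2-SVP in the gas phase, came out 0.6 kcal/mol too large, which counts as a hit. Going from the cyanomethyl group to the nitro group on C7, the barrier in electronic energy above the separated molecules at ωB97M-V/def2-TZVP//B3LYP-D3(BJ)/def2-SVP in the gas phase of the nitro member lies 3.4 kcal/mol below that of the cyanomethyl member.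

Now the two transition states, one new bond at a time. The varied group sits on C7. The bond to ask about next is C8-C7, the new bond at that atom. How long is it at each saddle point? In the optimised structures, C8-C7 at the transition state of the nitro member, 2.31 Å, is longer than that bond at the transition state of the cyanomethyl member, 2.24 Å. Then comes the bond at the other end of the dipole, N4-C1, which closes onto the alkene carbon that carries the hydrogen. Here the calculation finds that N4-C1 at the transition state of the nitro member, 2.27 Å, is shorter than that bond at the transition state of the cyanomethyl member, 2.38 Å.

Next, bond orders: by bond order is meant the Wiberg bond order in the IAO basis, at B3LYP-D3(BJ)/def2-SVP. C8-C7 has made 30% of its change in bond order at the transition state of the cyanomethyl member, and C8-C7 has made 25% of its change in bond order at the transition state of the nitro member. On the N4-C1 side, the share of its change in bond order that N4-C1 has made at the transition state of the cyanomethyl member, 26%, and that at the transition state of the nitro member, 29%, are about the same. Inside each member, at the transition state of the cyanomethyl member, C8-C7 and N4-C1 are about equally far along, and N4-C1 and C8-C7 are about equally far along at the transition state of the nitro member. The transition state is early in both members. At the product end, the reaction energy in electronic energy between the separate, relaxed molecules of the two sides at ωB97M-V/def2-TZVP//B3LYP-D3(BJ)/def2-SVP in the gas phase for the cyanomethyl member, -67.4 kcal/mol, and that for the nitro member, -66.5 kcal/mol, are about the same.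

Does the C8-C7 distance at the transition state go along with the barrier in this pair?

In this pair the lower barrier in electronic energy above the separated molecules at ωB97M-V/def2-TZVP//B3LYP-D3(BJ)/def2-SVP in the gas phase goes with the longer C8-C7 distance at the transition state.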